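`[Cl:1][C:8][Cl:4].CC[C:2]#[CH:3]`

Start with what hangs on what. C8 carries the two chlorines, Cl1 and Cl4, and nothing else: two neighbours, no hydrogen. On the other partner the triple bond runs between C2 and C3. C2 bears the ethyl group and C3 bears a single hydrogen, so the alkyne is terminal and its two ends differ. Reactants: `[Cl:1][C:8][Cl:4]` and `[CH:3]#[C:2]CC`. Product as drawn: `CCC1=CC1(Cl)Cl`.

As drawn, from left to right, this step is an addition of a singlet carbene to an alkyne (a cyclopropene forms).

Reading the drawing across, C8 ends up bonded to both C2 and C3, so two bonds form, C8-C3 and C8-C2, and no bond breaks as drawn. C3-C2 is drawn triple on the left and double on the right. The chlorines stay on C8, the ethyl group stays on C2, and the hydrogen stays on C3. In the product C8 has four neighbours: Cl1, Cl4, C2 and C3. Each alkyne carbon picks up one new neighbour, and for both it is the same atom, C8. The product holds a three-membered ring.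

What comes out of these drawings alone? The forecaster reasoned that the chlorine lone pairs would feed the empty orbital of C8 and leave the carbene somewhat electrophilic. It expected an alkyne to be a poorer partner than an alkene, and it argued that a real barrier should stand above the complex. The forecaster argued that the electrophilic carbon should seek the electron density of the triple bond. Positive character would be better carried on the substituted C2, with its ethyl group. The forecaster concluded that C8-C3 should change before C8-C2. The forecaster expected a strongly exothermic reaction and so an early transition state. It expected one continuous stage through a single transition state, with no intermediate on the way.

Four things to check, then: the height, the place of the top, the order of the two bonds, the number of stages. Now the path itself, from the reactant end onward. Unless something else is named, an energy here is an electronic energy at B3LYP-D3(BJ)/def2-SVP in the gas phase, and a barrier is counted from the complex of the two partners. By bond order is meant the Wiberg bond order in the IAO basis.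

What to watch all the way: the distances from C8 to C3 and to C2, and the bond order of each. Where on the path is the top of the climb? The transition state lies at 31% of the stretch of the path in which the bonds change. The thing to read at this top is how close C8 stands to each alkyne carbon. 31% into the stretch of the path in which the bonds change, the electronic energy at B3LYP-D3(BJ)/def2-SVP in the gas phase stands at 3.3 kcal/mol above the complex of the two partners; C8-C3 is 2.55 Å long (bond order 0.29), C8-C2 is 2.13 Å long (0.30).

How high is that top? The climb comes out as a 3.3 kcal/mol barrier in electronic energy above the complex of the two partners at B3LYP-D3(BJ)/def2-SVP in the gas phase. Beside it stands a 6.4 kcal/mol barrier in electronic energy above the complex of the two partners at ωB97M-V/def2-TZVP//B3LYP-D3(BJ)/def2-SVP in the gas phase. As for the height of the climb, the blind forecast of 11.0 kcal/mol for the barrier in electronic energy above the complex of the two partners at B3LYP-D3(BJ)/def2-SVP in the gas phase was 7.7 kcal/mol too high. The place of this saddle point is next: the blind forecast that the transition state would be early holds: judged by how far the bond changes have come, the transition state is early.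

Do the two new bonds move as a pair or one after the other? Look at the saddle point, then at the halfway marks. At the transition state, C8-C2 and C8-C3 are about equally far along. C8-C2 is half changed at 43% of the stretch of the path in which the bonds change, and C8-C3 is half changed at 48% of that stretch. The blind forecast that C8-C3 would change before C8-C2 along the path stays open: the calculation does not settle it.

Now to the other side of the top, to the last point worth reading, with the same two distances and bond orders in view. 97% into the stretch of the path in which the bonds change, the electronic energy at B3LYP-D3(BJ)/def2-SVP in the gas phase stands at 47.3 kcal/mol below the complex of the two partners; C8-C3 is 1.70 Å long (bond order 0.90), C8-C2 is 1.45 Å long (1.01). At 97% of that stretch the path is not yet at its end: the energy there lies 20.0 kcal/mol above the minimum at the product end of the path. The calculation gives a reaction energy in electronic energy between the minima at the two ends of the path at B3LYP-D3(BJ)/def2-SVP in the gas phase that comes to -67.3 kcal/mol. The blind forecast that the path would run in one stage holds: the path runs in one stage.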